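Student: In `C[Si](C)(C)[N:6]=[N+:5]=[N-:7].C1CC1[CH:2]=[CH2:3]>>C[Si](C)(C)[N:6]1[N:5]=[N:7][C@H:2](C2CC2)[CH2:3]1`, what stands on each side, and which bonds differ between the two?

Tutor: Start from the ring drawn on the right, which has five atoms: N6, N5, N7, C2 and C3. As drawn, from left to right, this step is a 1,3-dipolar cycloaddition of an azide to an alkene. The left side holds two separate molecules. One is trimethylsilyl azide, `C[Si](C)(C)[N:6]=[N+:5]=[N-:7]`, an unbranched chain of three nitrogens, N6, N5 and N7, with a formal positive charge on N5 and a formal negative charge on N7. Its trimethylsilyl group sits on N6. The other molecule is vinylcyclopropane, `[CH2:3]=[CH:2]C1CC1`, whose double bond joins C2 and C3. C2 bears the cyclopropyl group and one hydrogen, and C3 is a methylene end with two hydrogens. The right side holds one molecule, `C[Si](C)(C)[N:6]1[CH2:3][C@@H:2](C2CC2)[N:7]=[N:5]1`. Two bonds are new there: N6-C3 forms and N7-C2 forms. No pair of atoms bonded on the left loses its connection outright. N6-N5 drops to a single bond, and C3-C2 drops to a single bond. The formal charges on N5 and N7 are absent from the product as drawn, and the one double bond of its ring lies between N5 and N7. C2 is a stereocentre in that drawing, with one configuration given.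

The geometries, the harmonic frequencies and the energies all come from one level, B3LYP-D3(BJ)/def2-SVP in the gas phase; the class is one in which two molecules become one; a reaction energy here is the product side's energy less the reactant side's, taken between the separate, relaxed molecules of the two sides; free energies are for ideal gases at 298.15 K, each species at 1 atm. In electronic energy the reaction energy is -19.8 kcal/mol, in free energy -3.4 kcal/mol: this step's correction comes to +16.4 kcal/mol. Two molecules end as one, so free motion has turned into vibration: the entropy term alone comes to +13.6 kcal/mol; beside the entropy term stands +2.8 kcal/mol of zero-point energy and thermal enthalpy. Leaving the class aside and counting all 22,021 computed steps in which two molecules become one, none larger than 28 non-hydrogen atoms, the median of the corrections is +18.1 kcal/mol and four in five fall between +16.1 kcal/mol and +19.7 kcal/mol; so a step of no known class is estimated by its electronic reaction energy plus 18.1 kcal/mol, with 2.0 kcal/mol as the margin. That margin comes from the classes counted, most of them cycloadditions, and does not hold for every class: many steps that join two molecules add only about 15 kcal/mol. Set apart as this class, 636 counted steps show a median correction of +17.5 kcal/mol, with +16.6 kcal/mol to +18.5 kcal/mol for four in five; this step's own correction lies under that range. The class's rule gives a further step's reaction energy in free energy as its electronic reaction energy plus 17.5 kcal/mol, give or take 1.0 kcal/mol, as far as that range reaches from the median; it is the correction's spread that the margin measures: how accurate the reaction energy is at this level is another matter. Here the rule by the count of molecules yields -1.7 kcal/mol and the calculation -3.4 kcal/mol: a gap of 1.7 kcal/mol, inside that rule's margin of 2.0 kcal/mol. By the class's rule the estimate is -19.8 kcal/mol plus 17.5 kcal/mol, or -2.3 kcal/mol: a gap of 1.1 kcal/mol to the computed -3.4 kcal/mol, outside that rule's margin of 1.0 kcal/mol; of the two the class's rule lands nearer.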